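`C[S@@+:4]([CH2-:6])[CH2:8][CH:2](C1CC1)C1CC1`

H2-C6 has to form, while H2-C2 and C8-S4 have to break, in the reaction as drawn: `C[S@@+:4]([CH2-:6])[CH2:8][CH:2](C1CC1)C1CC1>>C[S:4][CH3:6].C1CC1[C:2](C1CC1)=[CH2:8]`. As drawn, from left to right, this step is an alpha',beta elimination of a free sulfonium ylide over five centres, the ylide carbon taking the beta hydrogen, giving an alkene and a sulfide. The reactant, `C[S@@+:4]([CH2-:6])[CH2:8][CH:2](C1CC1)C1CC1`, is one molecule built around S4, which carries a formal positive charge and three carbon substituents: a methyl group, C6 and C8. S4 is drawn as a stereocentre with a defined configuration. C6 is a methylene end with a formal negative charge, and S4 is its one heavy-atom neighbour. C8 is a methylene group linking S4 to C2. C2 bears H2 and two cyclopropyl rings, each attached through one ring carbon. Read along the bonds, C6, S4, C8, C2 and H2 form an open chain with C6 and H2 at its two ends. The product side holds two separate molecules. One is dimethyl sulfide, `C[S:4][CH3:6]`, in which a neutral S4 carries two methyl groups, one of them C6 with the former H2 on it. The other is the alkene `C1CC1[C:2](C1CC1)=[CH2:8]`, in which C2-C8 rises to a double bond; C8 is a terminal methylene, and C2 bears the two cyclopropyl rings. Neither product carries a formal charge. By reaction energy is meant the difference between the separate, relaxed molecules of the two sides; all energies are electronic energies in the gas phase; the geometries come from B3LYP-D3(BJ)/def2-SVP and stay the same at both levels. From B3LYP-D3(BJ)/def2-SVP to B3LYP-D3(BJ)/def2-TZVP this step's reaction energy goes from -32.2 kcal/mol to -30.5 kcal/mol: a shift of +1.7 kcal/mol. For this class (50 counted steps), shifts run from +0.7 kcal/mol to +2.6 kcal/mol in eight cases of ten, with a median of +2.0 kcal/mol; this step is among those counted and lies inside that span. For a further step in this class, its reaction energy at B3LYP-D3(BJ)/def2-SVP plus 2.0 kcal/mol stands for the one at B3LYP-D3(BJ)/def2-TZVP, usually to within 1.3 kcal/mol, that span's farthest reach from its median; that margin is on the change of level alone. For this step the rule yields -32.2 kcal/mol plus 2.0 kcal/mol, that is -30.2 kcal/mol; the value computed at B3LYP-D3(BJ)/def2-TZVP is -30.5 kcal/mol; the two values lie 0.3 kcal/mol apart, inside the margin.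

How often such an estimate holds was counted on some computed cases of the class; for further cases it may hold less often.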